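In `C[S:1]c1ccccc1Cl.C1CC1[C:2](=[O:8])[O:6][OH:9]>>C[S@:1](c1ccccc1Cl)=[O:9].C1CC1[C:2]([OH:8])=[O:6]`, S1 of the sulfide `C[S:1]c1ccccc1Cl` bears a methyl group and a benzene ring, and that ring carries chlorine on the carbon next to the one bonded to S1. As drawn, from left to right, this step is an oxidation of a sulfide or thiophene at sulfur by a peracid. In the peracid `[O:8]=[C:2]([O:6][OH:9])C1CC1`, C2 is the carbonyl carbon: it bears a cyclopropyl group, a double bond to O8 and a single bond to O6. From O6 the chain runs through the peroxide link to O9, and H9 sits on O9 at the end of the chain. The cyclopropyl group is a three-membered carbon ring attached to C2 through one of its ring carbons. Neither this ring nor the benzene ring has a bond that changes in this step. S1 begins with two single bonds, one to the methyl carbon and one to a ring carbon. S1-O9 forms and O9-O6 breaks, so O9 passes from the peracid to sulfur. O9-H9 breaks and H9-O8 forms, so the hydrogen moves from O9 to the oxygen that began as the carbonyl oxygen. In the same step, C2-O8 drops to a single bond and O6-C2 rises to a double bond. The products are the sulfoxide `C[S@@:1](=[O:9])c1ccccc1Cl`, where S1 now bears O9 and is drawn with a defined configuration, and the carboxylic acid `[O:6]=[C:2]([OH:8])C1CC1`, where O6 is the new carbonyl oxygen and O8 bears the former H9. Geometries from B3LYP-D3(BJ)/def2-SVP; on them electronic energies in the gas phase, barriers from the separated molecules. Between B3LYP-D3(BJ)/def2-SVP and ωB97M-V/def2-TZVP this step's barrier moves by +11.6 kcal/mol: from 4.5 kcal/mol to 16.1 kcal/mol. Among the 68 steps of its class computed alike the median move is +10.6 kcal/mol; between +9.8 kcal/mol and +12.3 kcal/mol lie eight of ten: this step lies inside that span. The barrier at B3LYP-D3(BJ)/def2-SVP with the class's median added came within 1.7 kcal/mol of the barrier at ωB97M-V/def2-TZVP in eight of ten or more of these steps: allow for as much on a next step of the class. This step's own sum, 15.1 kcal/mol, misses its barrier at ωB97M-V/def2-TZVP by 1.0 kcal/mol: within the allowance; with nothing added the two barriers lie 11.6 kcal/mol apart; this step is itself among the 68 steps counted.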